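At the reactant end of the path, before any bond has started to change, the molecule is an open chain of six carbon atoms with an acetyl group on one of its inner atoms, and the step takes it to a ring: `CC(=O)/[C:5](=[CH:7]/[CH:4]=[CH2:2])[CH:8]=[CH2:3]>>CC(=O)[C:5]1=[CH:8][CH2:3][CH2:2][CH:4]=[CH:7]1`. The step drawn here, read from left to right, is a 6 pi electrocyclic ring closure.

Reading the left-hand structure along the chain gives the sequence C3, C8, C5, C7, C4, C2. Three double bonds alternate with two single bonds on this line: C3 is doubly bonded to C8, C5 to C7 and C4 to C2, while C5-C8 and C4-C7 are the single links between them. The two chain ends, C2 and C3, are methylene carbons, each carrying two hydrogens. C4, C7 and C8 each carry one hydrogen. C5 carries none; it is the one branch point of the chain, and its third carbon neighbour is the carbonyl carbon of the acetyl group. Along the chain, C5 lies two bonds from C3 and three bonds from C2. The acetyl group is the only substituent on the chain, and neither of the two carbons that join bears it.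

The bond C2-C3 forms between the chain ends, and a six-membered ring closes, made up of C5, C8, C3, C2, C4 and C7. This is the one new bond, and no bond is lost outright. The other five bonds of the ring change their order. C2-C4 drops to a single bond, C7-C5 drops to a single bond, and C8-C3 drops to a single bond. C4-C7 rises to a double bond, and C5-C8 rises to a double bond. No hydrogen changes its carbon, and both structures are drawn neutral.

The product, `CC(=O)[C:5]1=[CH:8][CH2:3][CH2:2][CH:4]=[CH:7]1`, is a cyclohexadiene. Its two ring double bonds are joined through C7-C5, and C2 and C3 are now neighbouring ring methylene carbons. The acetyl group stays on C5, which is doubly bonded to C7 in the open chain and to C8 in the ring. The carbonyl group therefore stands next to a carbon-carbon double bond at both ends of the step, and the drawn bonds within the acetyl group are the same on both sides.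

How far a bond has come means the share that it has made of its change in Wiberg bond order between the path's two ends; energies are electronic, at B3LYP-D3(BJ)/def2-SVP, in the gas phase, counted from the minimum at the reactant end of the path. 18.8 kcal/mol is the barrier, -26.2 kcal/mol the reaction energy. The saddle point has C2-C3 at 2.27 Å (bond order 0.41). The 174 steps of its class, computed alike, have a median of 40% for how far the forming bond has come at the saddle point, and eight of ten lie between 37% and 41%; here it is 41%: this step lies at the upper edge of that span, within a point of its end. Cut in two at their median reaction energy, -22.7 kcal/mol, these steps part so: the more downhill half has its saddle points at a median of 41%, the other half at 39%: 2 points apart, the more downhill half the further along, but step by step the tie is weak (a correlation of -0.45 between reaction energy and progress; short of -0.50): in this class the two halves do not part clearly; this step is of the more downhill half. Three classes computed alike, in the order of their median reaction energies, each with that median and with the median of how far the bonds have come at its saddle points: an intramolecular Diels-Alder reaction, 166 steps: -36.3 kcal/mol, 35%; this step's class, 174 steps: -22.7 kcal/mol, 40%; a loss of dinitrogen from a 2,5-disubstituted tetrazole to a nitrile imine, 74 steps: +20.4 kcal/mol, 68%. A next step of this step's class has 3 points to allow for around the class's median: eight of ten or more of its steps keep within that.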